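`CC(C)(C)[N:3]=[N+:4]=[N-:1].C[C:5]#[C:6]Br>>CC(C)(C)[n:3]1[n:4][n:1][c:6](Br)[c:5]1C`

`Fc1cccc([N:3]=[N+:4]=[N-:1])c1.C[C:5]#[C:6]Br>>C[c:5]1[n:3](-c2cccc(F)c2)[n:4][n:1][c:6]1Br`

The two reactions shown share their class: either one, taken from left to right as drawn, is a 1,3-dipolar cycloaddition of an azide to an alkyne.

The two reactions differ in one group, the group on N3: a tert-butyl group in the tert-butyl member, a 3-fluorophenyl group in the 3-fluorophenyl member. The left-hand side of each reaction holds two separate molecules. One is an organic azide, a chain of the three nitrogen atoms N3, N4 and N1, drawn with a positive formal charge on N4 and a negative one on N1. The other is an alkyne with a methyl group on C5 and a bromine atom on C6. The right-hand side holds one molecule, a triazole ring of five atoms in the sequence N3, N4, N1, C6, C5, drawn with no formal charges. It has two bonds that the left-hand side lacks, N3-C5 and N1-C6. What is gone is the triple bond between C5 and C6, now a ring bond, and the drawn double bonds of the azide chain. On both sides the changed group is bonded directly to N3, an atom of a new bond: through the central carbon of the tert-butyl group, through a ring carbon of the 3-fluorophenyl group. The fluorine atom stands further off, at the meta position of that ring.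

The four numbers rest on the structures optimised at B3LYP-D3(BJ)/def2-SVP, on which the harmonic frequencies are computed at the same level; lower means more negative or less positive, and a lower member is named only where the two differ by more than 1.0 kcal/mol; only the kind of energy changes; level and medium stay B3LYP-D3(BJ)/def2-SVP and the gas phase; one definition serves both members: right-hand side less left-hand side, taken between the separate, relaxed molecules of the two sides; a molecule's zero-point-corrected energy takes in, beside the electronic energy, the energy that its harmonic vibrations keep at absolute zero.

The reaction energies in electronic energy are -73.6 kcal/mol (the tert-butyl member) and -72.0 kcal/mol (the 3-fluorophenyl member); the tert-butyl member's reaction energy is the lower of the two, by 1.6 kcal/mol.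

The tert-butyl member has a reaction energy of -69.0 kcal/mol in the zero-point-corrected energy, the 3-fluorophenyl member one of -67.8 kcal/mol; the tert-butyl member's reaction energy is the lower of the two, by 1.2 kcal/mol.

The difference, the 3-fluorophenyl member's reaction energy less the tert-butyl member's, is itself a reaction energy: that of a formal exchange, the 3-fluorophenyl member's reaction run forwards and the tert-butyl member's run backwards.

From electronic energy to the zero-point-corrected energy, +4.6 kcal/mol is the shift of the tert-butyl member's reaction energy and +4.2 kcal/mol that of the 3-fluorophenyl member's; that takes the difference from +1.6 kcal/mol to +1.2 kcal/mol: a change of 0.4 kcal/mol.

For this class the count runs over 420 pairs, which draw on 327 reactions: the median sizes are 5.0 kcal/mol for the shift of a reaction energy and 0.1 kcal/mol for the change of a difference; in eight pairs out of ten the change stays at 0.3 kcal/mol or less; a lower member can be named in electronic energy in 264 pairs: in the zero-point-corrected energy the same member is lower in 255, the other in none, and the call is too close in 9; that count includes this pair.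

If the pair is a new one of this class, take the difference as it stands in electronic energy and use that value in the zero-point-corrected energy: eight pairs out of ten stay within 0.3 kcal/mol; in 255 of the 264 ranked pairs the lower member stays the same; the 0.1 kcal/mol of a difference compares with 5.0 kcal/mol for a reaction energy on its own: at least double; what is measured is the change of the kind of energy, not the error of the harmonic treatment.

Carried over unchanged, this pair's difference would be off by 0.4 kcal/mol, outside the 0.3 kcal/mol allowed; and the tert-butyl member keeps the lower reaction energy from electronic energy to the zero-point-corrected energy.

How often such an estimate holds was counted on some computed cases of the class; for further cases it may hold less often.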